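Start with the bonds you have to make and break, and read them off the drawing: `C=C[N:8]=[N+:5]=[N-:2].Fc1c(F)c(F)c([C:4]#[CH:7])c(F)c1F>>C=C[n:8]1[n:5][n:2][c:4](-c2c(F)c(F)c(F)c(F)c2F)[cH:7]1`. Which bonds are new? Two bonds form, N8-C7 and N2-C4. Which ones break? As drawn, none does: N5-N2 and C7-C4 stay in place as ring bonds of the product. The product carries a five-membered ring of three nitrogens and two carbons. The vinyl group stays on N8, the pentafluorophenyl group stays on C4, and C7 keeps its hydrogen.

The step drawn here, read from left to right, is a 1,3-dipolar cycloaddition of an azide to an alkyne.

So how high is the barrier of this step? And when one saddle point can be quoted as several numbers, what separates one number from the next? Let us fix a starting convention. Here the level is ωB97M-V/def2-TZVP//B3LYP-D3(BJ)/def2-SVP in the gas phase, energies are told in electronic energy and a barrier is measured from the separated molecules, save where something else is named. On that footing, the calculation finds a 20.3 kcal/mol barrier in electronic energy above the separated molecules at ωB97M-V/def2-TZVP//B3LYP-D3(BJ)/def2-SVP in the gas phase.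

Now walk through the kinds of energy. What does zero-point energy do to the picture? You now quote a 20.8 kcal/mol barrier in electronic energy with zero-point energy above the separated molecules at ωB97M-V/def2-TZVP//B3LYP-D3(BJ)/def2-SVP in the gas phase. And enthalpy? Here you have a 20.6 kcal/mol barrier in enthalpy above the separated molecules at ωB97M-V/def2-TZVP//B3LYP-D3(BJ)/def2-SVP in the gas phase. Free energy comes next, and the harmonic treatment brings a 32.1 kcal/mol barrier in free energy (harmonic, 1 atm) above the separated molecules at ωB97M-V/def2-TZVP//B3LYP-D3(BJ)/def2-SVP in the gas phase. Now switch the treatment of the low modes, and you quote a 33.6 kcal/mol barrier in free energy (low modes after Grimme, 1 atm) above the separated molecules at ωB97M-V/def2-TZVP//B3LYP-D3(BJ)/def2-SVP in the gas phase.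

One choice remains open. A standard state is the fixed concentration of dissolved species to which a free energy is referred. On that reference, the harmonic treatment brings a 30.2 kcal/mol barrier in free energy (harmonic, 1 M) above the separated molecules at ωB97M-V/def2-TZVP//B3LYP-D3(BJ)/def2-SVP in the gas phase. The other treatment of the low modes brings a 31.7 kcal/mol barrier in free energy (low modes after Grimme, 1 M) above the separated molecules at ωB97M-V/def2-TZVP//B3LYP-D3(BJ)/def2-SVP in the gas phase.

Now keep the geometries and change the method. The barrier in electronic energy above the separated molecules in the gas phase, always with the saddle point and the minima on both sides as optimised at B3LYP-D3(BJ)/def2-SVP, comes to 14.6 kcal/mol at B3LYP-D3(BJ)/def2-SVP, 17.5 kcal/mol at PBE0-D3(BJ)/def2-TZVP, 20.4 kcal/mol at ωB97X-D/6-311+G(d,p), 18.7 kcal/mol at ωB97X-D/def2-SVP and 20.3 kcal/mol at ωB97M-V/def2-TZVP. How far does each level stand from the one that produced the geometries? Take them in turn. Set against B3LYP-D3(BJ)/def2-SVP, PBE0-D3(BJ)/def2-TZVP//B3LYP-D3(BJ)/def2-SVP raises the barrier, counted from the separated molecules, by 2.9 kcal/mol; both barriers are in electronic energy in the gas phase. Then, set against B3LYP-D3(BJ)/def2-SVP, ωB97X-D/def2-SVP//B3LYP-D3(BJ)/def2-SVP raises the barrier, counted from the separated molecules, by 4.1 kcal/mol; both barriers are in electronic energy in the gas phase. With the larger basis, set against B3LYP-D3(BJ)/def2-SVP, ωB97X-D/6-311+G(d,p)//B3LYP-D3(BJ)/def2-SVP raises the barrier, counted from the separated molecules, by 5.8 kcal/mol; both barriers are in electronic energy in the gas phase.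

What about a continuum around the molecules? Here are the four cases, one at a time. Going from the gas phase to a conductor-like polarizable continuum model of acetonitrile at B3LYP-D3(BJ)/def2-SVP, in electronic energy, raises the barrier, counted from the separated molecules, by 1.1 kcal/mol. The second model of that solvent comes next: going from the gas phase to the SMD (solvation model based on density) continuum model of acetonitrile at B3LYP-D3(BJ)/def2-SVP, in electronic energy, moves the barrier, counted from the separated molecules, by 0.2 kcal/mol: the two values count as about the same. Now change the solvent: going from the gas phase to a conductor-like polarizable continuum model of toluene at B3LYP-D3(BJ)/def2-SVP, in electronic energy, moves the barrier, counted from the separated molecules, by 0.7 kcal/mol: the two values count as about the same. The second model gives its own answer: going from the gas phase to the SMD (solvation model based on density) continuum model of toluene at B3LYP-D3(BJ)/def2-SVP, in electronic energy, moves the barrier, counted from the separated molecules, by 0.7 kcal/mol: the two values count as about the same.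

Where does the step lead? The step has a reaction energy of -65.6 kcal/mol in electronic energy between the minima at the two ends of the path at B3LYP-D3(BJ)/def2-SVP in the gas phase. The step also shows a reaction energy of -67.9 kcal/mol in electronic energy between the minima at the two ends of the path at ωB97M-V/def2-TZVP//B3LYP-D3(BJ)/def2-SVP in the gas phase.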